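`O=[C:7]=[CH:1]Br.C[Si](C)(C)CC[CH:4]=[O:6]`

On the left side, a bromine atom and a hydrogen sit on C1 of the ketene `O=[C:7]=[CH:1]Br`, right beside C7, the central ketene carbon. In its partner `C[Si](C)(C)CC[CH:4]=[O:6]`, an aldehyde, C4 is the carbonyl carbon and carries a hydrogen, and two methylene groups separate C4 from a trimethylsilyl group. The right side is the single molecule `C[Si](C)(C)CC[C@H:4]1[C@H:1](Br)[C:7](=O)[O:6]1`, with a four-membered ring of three carbons and one oxygen. As drawn, from left to right, this step is a [2+2] cycloaddition of a ketene with a carbonyl compound to a beta-lactone. Two bonds form in this step. C1-C4 forms between the bromine-bearing carbon of the ketene and the carbonyl carbon of the aldehyde. C7-O6 forms between the central ketene carbon and the aldehyde oxygen. C1-C7 drops to a single bond, and C4-O6 drops to a single bond. O6 is now the ring oxygen, bridging C4 and C7, and C7 is the ring's carbonyl carbon. The drawing gives C1 and C4 each a defined configuration: C1 is a stereocentre bearing the bromine, and C4 is a stereocentre bearing the chain that ends in silicon. Both reaction energies are taken between the separate, relaxed molecules of the two sides, the reactant side's energy being taken off the product side's; in this class two molecules become one; everything here is at B3LYP-D3(BJ)/def2-SVP in the gas phase, the geometries and harmonic frequencies too; each species counts as an ideal gas at 1 atm, 298.15 K. This step's reaction energy is -36.7 kcal/mol in electronic energy and -19.6 kcal/mol in free energy: a correction of +17.1 kcal/mol. +13.7 kcal/mol is the entropy term by itself: two freely moving molecules have become one, which trades translation and rotation for vibration; beside the entropy term stands +3.4 kcal/mol of zero-point energy and thermal enthalpy. Class aside, over 22,021 computed steps in which two molecules become one, none larger than 28 non-hydrogen atoms, the corrections have their median at +18.1 kcal/mol; +16.1 kcal/mol to +19.7 kcal/mol holds four in five; a step of an unknown class can go by this: add 18.1 kcal/mol to its electronic reaction energy, give or take 2.0 kcal/mol. The margin is too narrow for some kinds of joining, though, whose correction is only about 15 kcal/mol. Within the class, over 383 counted steps, the correction has its median at +18.2 kcal/mol; +17.1 kcal/mol to +19.0 kcal/mol holds four of five; the step told here stands at the lower end of that range. With the class known, add 18.2 kcal/mol to a further step's electronic reaction energy to get the one in free energy, with a margin of 1.1 kcal/mol, that range's farthest reach from its median; the margins told here describe the correction's spread, not the reaction energy's accuracy. For this step the count of molecules alone leads to -18.6 kcal/mol, the calculation to -19.6 kcal/mol: a gap of 1.0 kcal/mol, inside the count's margin of 2.0 kcal/mol. The class's rule yields -36.7 kcal/mol plus 18.2 kcal/mol, that is -18.5 kcal/mol, and leaves 1.1 kcal/mol to the computed -19.6 kcal/mol: inside the class's margin of 1.1 kcal/mol; of the two the rule by the count of molecules lands nearer.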